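The bonds to make and change carry their atom labels in the reaction as drawn: `C[CH:8]=[C:3]=O.CO[CH:9]=[C:1]=O>>CO[C@@H:9]1[C:3](=O)[C@@H:8](C)[C:1]1=O`. As drawn, from left to right, this step is a [2+2] cycloaddition of two ketenes to a cyclobutane-1,3-dione. Two bonds have to be made, C8-C1 and C3-C9, and each one joins a carbon of one ketene to a carbon of the other. Two double bonds have to give way as well: C8-C3 drops to a single bond, and C9-C1 drops to a single bond too. Nothing leaves, and every atom of the two starting molecules is still there in the product.

One molecule, `C[CH:8]=[C:3]=O`, is a ketene with a methyl group. C8 carries that methyl group and one hydrogen, and C3 is its central carbon, double-bonded to C8 on one side and to oxygen on the other. The other molecule, `CO[CH:9]=[C:1]=O`, is a ketene with a methoxy group. C9 carries the methoxy group, through its oxygen, and one hydrogen, and C1 is its central carbon, double-bonded to C9 and to oxygen.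

The pairing is worth reading with care: the methyl-bearing C8 bonds to C1 of the other ketene, and the methoxy-bearing C9 bonds to C3. The carbon-oxygen double bonds at C3 and C1 stay in place.

In `CO[C@@H:9]1[C:3](=O)[C@@H:8](C)[C:1]1=O` the new ring holds four carbons, in the order C9, C3, C8, C1. C3 and C1 are ring ketone carbons with C8 and C9 between them, C8 bears the methyl group and one hydrogen, C9 bears the methoxy group and one hydrogen, and both are drawn as stereocentres.

Both barriers are electronic energies in the gas phase, counted from the separated molecules, on geometries from B3LYP-D3(BJ)/def2-SVP. Between M06-2X/def2-TZVP and ωB97M-V/def2-TZVP this step's barrier moves by +0.2 kcal/mol: from 9.9 kcal/mol to 10.1 kcal/mol. The class's own record, 99 steps computed alike: a median move of -0.4 kcal/mol, eight of ten from -1.3 kcal/mol to +0.2 kcal/mol: this step lies at the upper edge of that span. Between M06-2X/def2-TZVP and ωB97M-V/def2-TZVP the class's median move is small, -0.4 kcal/mol: on a next step of this class computed alike it is the allowance that counts: 0.9 kcal/mol around the barrier at M06-2X/def2-TZVP with the median added, as in eight of ten or more of these steps. Tried on this step: 9.5 kcal/mol expected, 10.1 kcal/mol found at ωB97M-V/def2-TZVP: off by 0.6 kcal/mol, inside the allowance.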